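Which bonds change in `CC[N:7]=[N+:6]=[N-:2].C[C:5]#[C:1]C1OCCO1>>CC[n:7]1[n:6][n:2][c:1](C2OCCO2)[c:5]1C`, and what does its barrier come to?

Two bonds have to be made, N7-C5 and N2-C1, and in the same step N7-N6 drops to a single bond and C5-C1 drops from a triple to a double bond. The step drawn here, read from left to right, is a 1,3-dipolar cycloaddition of an azide to an alkyne. Let us take the partners one at a time. Ethyl azide, `CC[N:7]=[N+:6]=[N-:2]`, is a chain of three nitrogen atoms, N7, N6 and N2, with the ethyl group on N7, a formal positive charge on N6 and a formal negative charge on N2. The alkyne `C[C:5]#[C:1]C1OCCO1` has its triple bond between C5 and C1. C5 bears a methyl group. C1 bears a dioxolane ring, five-membered with two oxygen atoms, attached through the carbon that lies between those oxygens. New in the product `CC[n:7]1[n:6][n:2][c:1](C2OCCO2)[c:5]1C` is a five-membered triazole ring of N7, N6, N2, C1 and C5, which carries no formal charges. In that ring N7 bears the ethyl group, C5 the methyl group and C1 the dioxolane ring.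

The geometries come from B3LYP-D3(BJ)/def2-SVP; the barriers, electronic energies in the gas phase, count from the complex of the two partners. From B3LYP-D3(BJ)/def2-SVP to B3LYP-D3(BJ)/def2-TZVP this step's barrier goes from 22.3 kcal/mol to 23.3 kcal/mol: by +1.0 kcal/mol. The median move among 93 steps of its class computed alike is +1.9 kcal/mol; between +1.3 kcal/mol and +2.4 kcal/mol fall eight of ten moves: this step lies under the lower end of that span. The B3LYP-D3(BJ)/def2-TZVP barrier of a next step computed alike is estimated from its B3LYP-D3(BJ)/def2-SVP barrier by adding the class's median, and 0.6 kcal/mol is the allowance: among the steps counted the allowance covered eight of ten or more. Taken as it is, this step's barrier at B3LYP-D3(BJ)/def2-SVP misses the one at B3LYP-D3(BJ)/def2-TZVP by 1.0 kcal/mol; the sum comes to 24.2 kcal/mol with the median, 0.9 kcal/mol away: outside the allowance. The 93 steps counted do not include this step.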